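The question is how high the barrier of the step `CC(C)(C)[N:5]=[N+:8]=[N-:9].N#C[C:1](C#N)=[CH2:7]>>CC(C)(C)[N:5]1[N:8]=[N:9][CH2:7][C:1]1(C#N)C#N` lies, how long the two forming bonds are at its transition state, and where on the path that transition state stands.

On seeing the structures, the forecaster thought that the two cyano groups on C1 would drain the double bond and make C7 the electrophilic end. As drawn, from left to right, this step is a 1,3-dipolar cycloaddition of an azide to an alkene. Partner A is `CC(C)(C)[N:5]=[N+:8]=[N-:9]`, which bears N5, N8 and N9, and partner B is `[CH2:7]=[C:1](C#N)C#N`, which bears C1 and C7. N5 carries the tert-butyl group, N8 is the central nitrogen and N9 is the terminal one. C1 carries the two cyano groups and C7 carries two hydrogens. Two new bonds form, N5-C1 and N9-C7, and they close a five-membered ring of N5, N8, N9, C7 and C1. As drawn, C1-C7 drops to a single bond and N5-N8 drops to a single bond.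

The forecaster mistook N9 for the nucleophilic end of partner A, which in an azide is the substituted nitrogen (here N5), and reasoned that N9 would land on C7. It argued that N9-C7 should therefore be substantially advanced at the transition state. The forecaster expected N5-C1 to stay long at that point, because C1 should gain negative character only after the attack of N9 on C7. That bond was also expected to stay long because it should join the nitrogen bearing the tert-butyl group to the carbon bearing both cyano groups.

For the barrier, the forecaster judged that the electronic match of the partners should keep the electronic part down. The forecaster argued that bringing two molecules into one rigid ring would add a large entropic cost. It reasoned that the tert-butyl group would add some further cost at the end where N5 attaches. From these terms the forecaster inferred a single figure for the barrier. The forecaster expected a strongly exothermic ring closure, since two new single bonds should replace two weaker pi interactions. It concluded that the transition state should sit early, with the forming bonds still long against their final values.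

Now the calculation. The level is ωB97M-V/def2-TZVP//B3LYP-D3(BJ)/def2-SVP in the gas phase, the energies are given in free energy (low modes after Grimme, 1 M) and a barrier is counted from the separated molecules, unless something else is named. Between the frontier orbitals of the partners, the gap from the HOMO of partner A to the LUMO of partner B at B3LYP-D3(BJ)/def2-SVP, 3.9 eV, is smaller than the gap from the HOMO of partner B to the LUMO of partner A at B3LYP-D3(BJ)/def2-SVP, 8.0 eV. The overall balance of the step comes out as a reaction energy of -6.4 kcal/mol between the separate, relaxed molecules of the two sides, in free energy (low modes after Grimme, 1 M) at ωB97M-V/def2-TZVP//B3LYP-D3(BJ)/def2-SVP in the gas phase. The height of the barrier is the next question. Level after level on the same structures (the saddle point and the minima on both sides, from B3LYP-D3(BJ)/def2-SVP), the barrier in free energy (low modes after Grimme, 1 M) above the separated molecules in the gas phase reads 22.2 kcal/mol at B3LYP-D3(BJ)/def2-SVP, 29.7 kcal/mol at B3LYP/6-31G(d), 21.2 kcal/mol at B3LYP-D3(BJ)/6-31G(d), 29.9 kcal/mol at ωB97X-D/def2-TZVP and 28.8 kcal/mol at ωB97M-V/def2-TZVP. The blind forecast of 23.0 kcal/mol for the barrier in free energy (low modes after Grimme, 1 M) above the separated molecules at ωB97M-V/def2-TZVP//B3LYP-D3(BJ)/def2-SVP in the gas phase was 5.8 kcal/mol too low.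

Now the geometry of the transition state. The optimised structure has N9-C7 at 1.85 Å at the transition state. The forecast of 2.05 Å for N9-C7 was 0.20 Å too long. The other forming bond shows N5-C1 at 2.28 Å. The forecast of 2.45 Å for N5-C1 was 0.17 Å too long. The closed ring has N5-C1 at 1.48 Å at the product end of the path and N9-C7 at 1.47 Å.

How far have the bonds come? Here by bond order is meant the Wiberg bond order in the IAO basis, by charge the IAO charge, at B3LYP-D3(BJ)/def2-SVP. The forming bonds show an N9-C7 bond order of 0.54 at the transition state and an N5-C1 bond order of 0.26. Bonds already present in the partners carry an N5-N8 bond order of 1.54, a C1-C7 bond order of 1.33 and an N8-N9 bond order of 1.97. In terms of progress, N5-C1 stands at 27% of its change in bond order, and N9-C7 stands at 53% of its change in bond order. Over both bonds, the two forming bonds have made 40% of their change in bond order on average, and the computed structure has a synchronicity of 0.67 at the transition state. Along the path the bonds change in one stage. Along the path N9-C7 changes before N5-C1. On the position of the transition state, the blind forecast that the transition state would be early holds: the transition state is early.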